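Let us stand at the reactant end of the path, where every bond is still as drawn, and simply read the molecule. We have `CN(C)CC(=O)C(C)(C)N`, and with labels on the reacting atoms it is `CN(C)C[C:4](=O)[C:9](C)(N)[CH3:1]`. C4 is the carbonyl carbon. On one side it carries the methylene group that leads to the dimethylamino group, on the other side it is bonded to C9. C9 is a carbon with four substituents: C4, an amino group, a methyl group, and the methyl carbon C1, which holds H1.

The products are `[CH2:1]=[C:9](C)N` and `CN(C)C[CH:4]=O`, so we can list what has to happen. C1-H1 breaks. C4-H1 forms, and this turns the carbonyl carbon into an aldehyde carbon. C9-C4 breaks, and the molecule falls into two fragments. C9-C1 rises to a double bond. The reacting atoms C1, H1, C4 and C9 form a ring of four atoms at the transition state.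

What is open? How high is the climb? Where on the path does the transition state lie? And do the three bonds that form or break change in one go, or in separate episodes?

Two conventions go on the board: bond orders are Wiberg bond orders in the IAO basis, and energies are given in electronic energy at B3LYP-D3(BJ)/def2-SVP in the gas phase, unless something else is named, and a barrier is counted from the minimum at the reactant end of the path.

Now we walk. Near the start of the stretch we look at where H1 stands between its two carbons, and at the link from C9 to the carbonyl carbon: 6% into the stretch of the path in which the bonds change, the electronic energy at B3LYP-D3(BJ)/def2-SVP in the gas phase stands at 31.4 kcal/mol above the minimum at the reactant end of the path; C4-H1 is 1.79 Å long (bond order 0.06), C1-H1 is 1.12 Å long (0.88), C9-C4 is 1.62 Å long (0.86).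

Next we look for the top. In the calculation, the transition state lies at 47% of the stretch of the path in which the bonds change, and judged by how far the bond changes have come, the transition state is central. Its height comes out as a 76.2 kcal/mol barrier in electronic energy above the minimum at the reactant end of the path at B3LYP-D3(BJ)/def2-SVP in the gas phase. A single point on the same geometry gives a 78.9 kcal/mol barrier in electronic energy above the minimum at the reactant end of the path at ωB97M-V/def2-TZVP//B3LYP-D3(BJ)/def2-SVP in the gas phase.

How do the bonds compare at that top? For the hydrogen's new bond, C4-H1 is further along than C9-C4 at the transition state. For its old bond, at the transition state, C1-H1 is further along than C9-C4. As for the shape of the whole event, along the path the bonds change in one stage.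

We can also mark where each bond passes its midpoint. C1-H1 reaches half of its change at 38% of the stretch of the path in which the bonds change, and C4-H1 reaches half of its change at 41% of that stretch. For the bond between the two fragments, C9-C4 reaches half of its change at 53% of that stretch.

That leaves the product side. There we look at the same three distances once again, with the question of what still holds the enamine fragment and the aldehyde fragment to each other: 78% into the stretch of the path in which the bonds change, the electronic energy at B3LYP-D3(BJ)/def2-SVP in the gas phase stands at 55.0 kcal/mol above the minimum at the reactant end of the path; C4-H1 is 1.12 Å long (bond order 0.83), C1-H1 is 1.93 Å long (0.02), C9-C4 is 2.07 Å long (0.22).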